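Which bonds have to be made and which broken, between which labelled atoms, in `C[C:3](=[O:8])[C@@H:6](C(F)(F)F)[SiH3:4]>>C/[C:3]([O:8][SiH3:4])=[CH:6]\C(F)(F)F`? The step drawn here, read from left to right, is a 1,3-shift of a silyl group from carbon to oxygen. Si4-O8 has to be made and Si4-C6 has to be broken. The reactant `C[C:3](=[O:8])[C@H:6]([SiH3:4])C(F)(F)F` is a ketone: C3 carries a methyl group, is double-bonded to O8 and is singly bonded to C6. C6 is a stereocentre, bearing one hydrogen, a trifluoromethyl group and the silyl group, whose silicon atom Si4 carries three hydrogens. The product `C/[C:3](=[CH:6]\C(F)(F)F)[O:8][SiH3:4]` is a silyl enol ether. Si4 passes from C6 to O8, and O8 now links C3 to silicon through two single bonds. C3-O8 drops to a single bond, and C6-C3 rises to a double bond. In the product C3 carries the methyl group and O8, while C6 is an alkene carbon bearing its hydrogen and the trifluoromethyl group, and no stereocentre remains. Reaction energies are differences between the reactant and the product, each at its lowest located minimum; the energies are electronic, in the gas phase; the two levels differ in how the energy is computed, not in the structures: the geometries are those of B3LYP-D3(BJ)/def2-SVP. From M06-2X/def2-TZVP to ωB97M-V/def2-TZVP this step's reaction energy goes from -12.2 kcal/mol to -9.4 kcal/mol: the reaction energy shifts by +2.8 kcal/mol. Over 203 counted steps of this class, the shift has a median of +2.9 kcal/mol, eight of ten from +2.5 kcal/mol to +3.4 kcal/mol; this step, one of those counted, lies inside that span. With a further step of this class in hand, the class's rule gives that step's reaction energy at ωB97M-V/def2-TZVP as the one at M06-2X/def2-TZVP plus 2.9 kcal/mol, give or take 0.5 kcal/mol, that span's farthest reach from its median; it is the shift's spread that the margin measures: how near either level comes to the true value is another matter. For this step the rule yields -12.2 kcal/mol plus 2.9 kcal/mol, that is -9.3 kcal/mol; the calculation at ωB97M-V/def2-TZVP has -9.4 kcal/mol; the difference, 0.1 kcal/mol, is inside the margin.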